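The step as drawn is `CC(C)(C)O[C@](Oc1ccccc1)([N@@H+:5]1C[C@H](C[C@@H](Oc2ccccc2Cl)c2ccc(F)c(F)c2)C1)[O-:4].c1cc[nH:6][c:9](=[O:2])c1>>CC(C)(C)O[C@](Oc1ccccc1)([N:5]1CC(C[C@@H](Oc2ccccc2Cl)c2ccc(F)c(F)c2)C1)[OH:4].c1cc[n:6][c:9]([OH:2])c1`.

In the substrate, one carbon bears four groups: a tert-butoxy group, a phenoxy group, the negatively charged O4 and the positively charged N5. The substrate also holds a four-membered ring with a single nitrogen in it. N5 is that nitrogen, and it carries H5. In the pyridone, N6 carries H6 and stands next to C9, and C9 bears O2 as a carbonyl oxygen.

Which bonds have to change? H5 sits on N5 on the left and on O2 on the right. H6 sits on N6 on the left and on O4 on the right. Two bonds form, O4-H6 and H5-O2, and two break, N5-H5 and N6-H6.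

The drawing shows a proton relay by way of 2-pyridone which converts a zwitterionic tetrahedral adduct into the neutral form.

How long are the two bonds that break, in the molecules on the left? The computation gives an N5-H5 length of 1.04 Å in the path's first minimum and an N6-H6 distance of 1.05 Å at the path's reactant end.

Which of these two is the shorter at the saddle point? N5-H5 in the transition state, 1.12 Å, is shorter than N6-H6, 1.37 Å.

What of the two new bonds to hydrogen? In the optimised structure on the right they show O4-H6 at 1.00 Å at the end of the path and an H5-O2 distance of 1.00 Å at the product end of the path.

And how do they compare at the saddle point? O4-H6 at the saddle, 1.14 Å, is shorter than H5-O2, 1.43 Å.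

How is each hydrogen shared between its two neighbours at that saddle point? For this question, the bond orders are of Wiberg's kind, taken from GFN2-xTB. H6 has a bond order of 0.53 for O4-H6 at the saddle beside a bond order of 0.33 for N6-H6. H5 has a bond order of 0.66 for N5-H5 beside a bond order of 0.24 for H5-O2.

And what of O2-C9, drawn double on the left and single on the right? It has a bond order of 1.37 for O2-C9.

How high does the barrier lie, and where does the step end? For the energies, barriers count from the minimum on the reactant side, in gas-phase free energy (low modes after Grimme, at 298 K and 1 atm), where nothing else is named; at the reactant end the molecules lie together as one complex. The origin of both geometries and energies is a neural network potential named OrbMol v2. The calculation gives a barrier that comes to 2.3 kcal/mol. The step closes with a -0.2 kcal/mol reaction energy from one end of the path to the other, the products staying together as one complex. One initial conformer underlies the barrier. The potential was built to copy ωB97M-V with def2-TZVPD. The energy of the saddle point was lowered by three tenths of a kcal/mol, a shift fitted to DFT on related steps.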